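The bonds to be made in `COC(=O)[N-:4][N+:7](C)=[CH2:9].C/[CH:6]=[CH:2]\OC(F)(F)F>>COC(=O)[N:4]1[N:7](C)[CH2:9][C@H:6](C)[C@@H:2]1OC(F)(F)F` are C9-C6 and N4-C2. As drawn, from left to right, this step is a 1,3-dipolar cycloaddition of an azomethine imine to an alkene.

The azomethine imine is `[CH2:9]=[N+:7](C)[N-:4]C(=O)OC`, a chain of three atoms running N4, N7, C9. N4 carries the formal negative charge and a methoxycarbonyl group. N7 carries the formal positive charge and a methyl group, and a double bond joins it to C9, a methylene end with two hydrogens. The alkene is `C/[CH:6]=[CH:2]\OC(F)(F)F`, with its double bond between C6 and C2. C6 bears a methyl group and one hydrogen; C2 bears a trifluoromethoxy group, attached through oxygen, and one hydrogen. These two substituents are drawn on the same side of the double bond. As drawn, the methylene end C9 pairs with the methyl-bearing C6, and N4 pairs with the oxygen-bearing C2. C9-N7 drops to a single bond. C6-C2 drops to a single bond. The product, `COC(=O)[N:4]1[C@@H:2](OC(F)(F)F)[C@@H:6](C)[CH2:9][N:7]1C`, has a new five-membered ring made of N4, N7, C9, C6 and C2, and both nitrogens are neutral in it. C2 now bears N4 beside its oxygen, C6 bears C9 beside its methyl group, and both carbons are drawn as stereocentres.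

B3LYP-D3(BJ)/def2-SVP, gas phase, for energies, geometries and harmonic frequencies alike; in this class two molecules meet at the saddle point, and both barriers count from the separated molecules. The zero-point energy is the vibrational energy left at absolute zero; the saddle point's share less the starting point's is added to the electronic barrier. On this step a correction of +1.1 kcal/mol links the electronic barrier, 2.6 kcal/mol, to the barrier with zero-point energy, 3.7 kcal/mol. Over 339 counted steps of the class: a median correction of +1.6 kcal/mol, +1.2 kcal/mol to +1.8 kcal/mol for four in five; this step's correction lies under that range. For a further step of the class: its electronic barrier plus 1.6 kcal/mol, margin 0.4 kcal/mol: enough in at least four of five counted steps. Here: 2.6 kcal/mol plus 1.6 kcal/mol makes 4.2 kcal/mol, against 3.7 kcal/mol computed: 0.5 kcal/mol apart, outside the margin.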